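In `C[C:8](=[O:1])/[CH:7]=[CH:5]/C(F)(F)F` a trifluoromethyl group sits on C5, C7 stands next to it, and C8 carries a methyl group and the carbonyl oxygen O1. In `C[C:2](c1ccco1)=[CH2:6]` a methyl group and a furan ring sit on C2, and C6 is a methylene end. The drawing joins the two partners like this: `C[C:8](=[O:1])/[CH:7]=[CH:5]/C(F)(F)F.C[C:2](c1ccco1)=[CH2:6]>>C[C:8]1=[CH:7][C@H:5](C(F)(F)F)[C@@:2](C)(c2ccco2)[CH2:6][O:1]1`. Two bonds form, C5-C2 and O1-C6. C5-C7, C8-O1 and C2-C6 drop to single bonds, and C7-C8 rises to a double bond. The step drawn here, read from left to right, is a hetero-Diels-Alder reaction of a heterodiene with an alkene.

What can be guessed from this alone? The forecaster reasoned that the furan ring should carry a positive charge building up at C2. It reasoned, mistakenly, that the carbonyl should carry a negative charge building up at C5; the carbonyl can delocalise such a charge from the α carbon C7, not from the β carbon C5. The forecaster concluded that C5-C2 would change before O1-C6. The forecaster expected a path in one stage with no intermediate. It judged that the transition state would be central. The forecaster thought that the trifluoromethyl group and a well-matched alkene should hold the barrier down.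

None of that counts until it is tested. Turning to the calculation, here the level is B3LYP-D3(BJ)/def2-SVP in the gas phase, energies are told in electronic energy and a barrier is measured from the complex of the two partners, save where something else is named; the charges are IAO charges and the bond orders are of Wiberg's kind, in the IAO basis.

What do C5-C2 and O1-C6 measure near the start of the stretch? Once 1% of the stretch of the path in which the bonds change lies behind, the electronic energy at B3LYP-D3(BJ)/def2-SVP in the gas phase has come to 16.5 kcal/mol above the complex of the two partners; C5-C2 measures 2.74 Å (bond order 0.04), O1-C6 measures 2.43 Å (0.06).

Where on that stretch does the transition state stand? The transition state is reached at 50% of the stretch of the path in which the bonds change.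

And what do C5-C2 and O1-C6 measure at that spot? Once 50% of the stretch of the path in which the bonds change lies behind, the electronic energy at B3LYP-D3(BJ)/def2-SVP in the gas phase has come to 32.5 kcal/mol above the complex of the two partners; C5-C2 measures 2.26 Å (bond order 0.35), O1-C6 measures 1.92 Å (0.45). As to its position, the blind forecast that the transition state would be central holds: judged by how far the bond changes have come at the transition state, 42% on average (under 40% early, over 60% late), the transition state is central; the per cent of the stretch says where it lies on the way, which is another measure.

Do C5-C2 and O1-C6 change together, or one after the other? C5-C2 is half changed at 59% of the stretch of the path in which the bonds change, and O1-C6 is half changed at 52% of that stretch. The blind forecast that C5-C2 would change before O1-C6 along the path has the numbers leaning against it: they put O1-C6 ahead, though not by enough on every measure for a firm call.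

How many stages does the path have? The forecast that the path would run in one stage holds: the path has a single stage.

What does the climb cost? The calculation gives a 38.6 kcal/mol barrier at ωB97M-V/def2-TZVP//B3LYP-D3(BJ)/def2-SVP in the gas phase, in electronic energy, above the complex of the two partners, beside a 32.5 kcal/mol barrier at B3LYP-D3(BJ)/def2-SVP in the gas phase, in electronic energy, above the complex of the two partners. The blind forecast of 18.0 kcal/mol for the barrier in electronic energy above the complex of the two partners at B3LYP-D3(BJ)/def2-SVP in the gas phase was 14.5 kcal/mol too low.

Past the transition state, what do C5-C2 and O1-C6 measure? Once 96% of the stretch of the path in which the bonds change lies behind, the electronic energy at B3LYP-D3(BJ)/def2-SVP in the gas phase has come to 2.6 kcal/mol above the complex of the two partners; C5-C2 measures 1.77 Å (bond order 0.85), O1-C6 measures 1.47 Å (0.92). From the point at 96% of that stretch the energy has 19.9 kcal/mol yet to fall to the minimum at the product end of the path. The calculation finds a -17.3 kcal/mol reaction energy at B3LYP-D3(BJ)/def2-SVP in the gas phase, in electronic energy, between the minima at the two ends of the path.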